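`COc1ccc(/[C:8](=[CH:1]/[CH:6]=[N:5]/C)[CH3:2])cc1`

Bonds to make and break: H2-N5 and H2-C2, read off `COc1ccc(/[C:8](=[CH:1]/[CH:6]=[N:5]/C)[CH3:2])cc1>>COc1ccc([C:8](/[CH:1]=[CH:6]\[NH:5]C)=[CH2:2])cc1`. As drawn, from left to right, this step is a [1,5] sigmatropic shift of hydrogen from a methyl group, cis to the imine carbon and facing the lone pair of nitrogen, to the nitrogen of a 1-azadiene, giving a dienamine. On the left stands an open-chain imine, with double bonds at C8-C1 and C6-N5 and the single bond C1-C6 between them. H2 is one of the three hydrogens on the methyl carbon C2, and C2 hangs on C8. N5 carries a methyl group of its own, drawn trans to C1 across C6-N5. C8 carries a para-methoxyphenyl ring. C1 and C6 each carry one hydrogen. On the right stands the dienamine, an isomer of the left-hand molecule, with a secondary amine nitrogen at N5 and a terminal methylene at C2. H2-N5 is the new bond on this side, and H2-C2 is gone. C2-C8 rises to a double bond and C8-C1 drops to a single bond. C1-C6 rises to a double bond and C6-N5 drops to a single bond. C1-C6 is drawn with C8 and N5 cis to each other on the right. Note for later: neither side holds a formal charge. A reaction energy here is the product side's energy less the reactant side's, taken between the reactant and the product, each at its lowest located minimum; in this class one molecule becomes another; geometries, harmonic frequencies and energies are all computed at B3LYP-D3(BJ)/def2-SVP in the gas phase; each species counts as an ideal gas at 1 atm, 298.15 K; what is called the entropy term is minus the temperature times the change of entropy: plus where entropy is lost, minus where it is gained. This step's reaction energy is 2.8 kcal/mol in electronic energy and 3.2 kcal/mol in free energy: a correction of +0.4 kcal/mol. Whatever the class, over 17,607 computed steps in which one molecule becomes another, the largest with 26 non-hydrogen atoms, the median correction is +0.1 kcal/mol, four in five from -1.6 kcal/mol to +3.1 kcal/mol; for a step whose class is not counted, that gives the rule by the count of molecules: the electronic reaction energy as it stands, margin 3.0 kcal/mol. Within the class, over 193 counted steps, the correction has its median at +1.1 kcal/mol; +0.3 kcal/mol to +1.9 kcal/mol holds four of five; the step told here stands inside that range. The class's rule gives a further step's reaction energy in free energy as its electronic reaction energy plus 1.1 kcal/mol, and its margin is 0.8 kcal/mol, and at least four in five of the counted corrections lie that near the median; the margins told here describe the correction's spread, not the reaction energy's accuracy; 0.8 kcal/mol on a median correction of 1.1 kcal/mol: more than half: what the class adds for a further step is the direction of the correction more than a number. This step by the count of molecules: 2.8 kcal/mol unchanged, against 3.2 kcal/mol from the calculation, a gap of 0.4 kcal/mol, inside the count's margin of 3.0 kcal/mol. Worked with the class's median, 2.8 kcal/mol plus 1.1 kcal/mol comes to 3.9 kcal/mol, which lies 0.7 kcal/mol from the computed 3.2 kcal/mol, inside the class's margin of 0.8 kcal/mol; here the rule by the count of molecules comes nearer.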